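A: Start and end carry the same bonds and the same stereocentre, and one drawing serves for both: `[c:6]12c(ccc[cH:10]1)c(c[cH:5][c:7]2-[n:8]1[c:9]([S:3][C@@H](C)C(=O)O)nc2[c:2]1[cH:4]ccn2)C#N`.

B: The moving part is N8-C7, which joins a fused imidazole and pyridine system to a naphthalene with a nitrile on the carbon para to C7.

A: What happens here is a rotation about the bond that joins two aromatic rings, by way of the flat form.

B: Which atoms sit beside that bond?

A: Next to the axis, C2 belongs to a fused ring, C9 bears a sulfur substituent, C5 bears a hydrogen and C6 belongs to a fused ring.

B: The sulfur, S3, leads on to a propanoic acid chain, attached through the stereocentre. H4 and H10 sit on the ring carbons one bond beyond C2 and C6. The pyridine nitrogen lies on the far side of the fused system, away from N8.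

A: The neural network potential OrbMol v2 provided energies and coordinates.

B: When the ring systems come level, does C9 face C5 or C6, and how far do the ring planes turn?

A: At the transition state C9 faces C5 and C2 faces C6. The angle between the two ring planes goes from about 80° in the form it leaves to 21° at the saddle point and to about 70° in the form it reaches.

B: The passage with C9 facing C6 was not computed.

A: What does the sulfur meet on its edge, and what happens on the other edge?

B: Where C9 passes C5, S3···H5 closes to 2.35 Å at the saddle point. Where C2 passes C6, the nearest approach is H4···H10 at 1.77 Å.

A: And what do the axis, the torsion and the angle at N8 read?

B: N8-C7 stays at 1.42 Å throughout. The torsion angle C9-N8-C7-C6 is 163° at the saddle point. The angle C9-N8-C7 reads 121° in the transition state, against 128° in the form it leaves and 128° in the form it reaches.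

A: The potential was trained to match ωB97M-V/def2-TZVPD.

B: What does this passage cost, and how do the two ends compare?

A: The scale is gas-phase electronic energy, from the starting minimum.

B: The path crosses a saddle point 29.3 kcal/mol above the start.

A: One initial conformer lies behind the barrier.

B: For the two ends, the end lies at 0.9 kcal/mol against the start, which counts as level.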